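Notes to self on one ring closure. The forecaster could see the structures, the bonds that change, the level, the medium and what was asked; it could see no number from the calculation. The step as drawn: `C1[C@H](C[C@@H]2[C@H]1CN(C(=O)N1CCCC1)C2)[N:1](CCC[CH2:7][Br:6])CC(N1[C@H](C#N)CCC1)=O>>C(N1CCC[C@H]1C#N)(=O)C[N+:1]1([CH2:7]CCC1)[C@@H]1C[C@@H]2CN(C[C@@H]2C1)C(N1CCCC1)=O.[Br-:6]`. As drawn, the step is a cyclisation in which an amine displaces bromide from its own chain.

Reading the structures: C7 is the terminal carbon of the four-carbon chain on N1, and it bears Br6. N1 also carries a ring carbon of the bicyclic amine and a methylene group next to an amide carbonyl. N1-C7 forms and C7-Br6 breaks. The product has a new five-membered ring around a positive nitrogen, and bromide leaves as an anion.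

The forecaster reasoned that two neutral groups would become an ion pair in the gas phase, with nothing to stabilize the charges. It expected a late transition state, with the carbon-bromine bond strongly stretched and the new nitrogen-carbon bond fairly advanced. The forecaster argued that several things should lower the barrier compared with an intermolecular case. The tether should reach a nearly collinear approach and should close a favorable ring size. Only a few rotors should freeze, and that should cost little free energy. Bromide should be a good leaving group. Against this, the forecaster expected the two other substituents on N1 to hinder the attack. The amide carbonyl should also draw electron density away and should make N1 a weaker nucleophile. The forecaster concluded that the two sides should balance, and it guessed one value for the barrier and one length for each changing bond.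

Now the calculation. The structures and energies stem from a neural network potential, OrbMol v2. For the energies, barriers start from the minimum at the start of the path, as gas-phase free energy (298 K, 1 atm, low modes after Grimme).

The overall balance of the step comes to a reaction energy of -4.2 kcal/mol, between the path's two minima, with the products together as an ion pair. The ring closure carries a 26.0 kcal/mol barrier. The blind guess of 23.0 kcal/mol for the barrier lies 3.0 kcal/mol under the calculated value. The path was traced from a single starting conformer.

Next, the geometry and the bonding. Wiberg bond orders are those of GFN2-xTB. The transition state has N1-C7 with a bond order of 0.31 at the transition state and C7-Br6 with a bond order of 0.56. Two reference lengths come next: the reactant has C7-Br6 measuring 1.96 Å at the reactant end, and the product has an N1-C7 separation of 1.51 Å in the path's last minimum. The forming bond at the transition state comes in with N1-C7 at 2.07 Å at the saddle point. The forecast of 2.05 Å for N1-C7 is 0.02 Å shorter than the calculated value. The breaking bond shows C7-Br6 at 2.47 Å in the transition state. The forecast of 2.60 Å for C7-Br6 is 0.13 Å longer than the calculated value. By both the bond orders and the lengths, the transition state lies earlier than the forecaster expected. The potential mimics ωB97M-V/def2-TZVPD.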